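The bonds to be made and broken are read from the reaction as drawn, `NC(=O)[CH:1]=[CH2:4].O=[N+]([O-])c1cccc([C:5](=[O:6])[O:3][OH:8])c1>>NC(=O)[C@H:1]1[CH2:4][O:8]1.O=[N+]([O-])c1cccc([C:5]([OH:6])=[O:3])c1`. C4-O8 forms and C1-O8 forms, and O8 ends up joined to both alkene carbons in a three-membered ring. On the peracid, O8-O3 breaks and O8-H8 breaks, while H8-O6 forms. C4-C1 drops to a single bond. C5-O6 drops to a single bond, and O3-C5 rises to a double bond.

As drawn, from left to right, this step is an epoxidation of an alkene by a peracid (the Prilezhaev reaction).

The saddle point of this step and the minima on both sides were optimised at B3LYP-D3(BJ)/def2-SVP in the gas phase. The saddle point has the s-trans shape, with the oxygen of the carbonyl group on C1 on the side of its bond to C1 away from the double bond C4-C1. Every other level in this account is a single point on those structures. Questions stand open at this stage. How high is the barrier at the level of the optimisation? How far does that number differ from level to level, and how far does the reaction energy differ?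

Energies are given in electronic energy at B3LYP-D3(BJ)/def2-SVP in the gas phase, unless something else is named, and a barrier is counted from the separated molecules. For the saddle point, the calculation finds an 11.9 kcal/mol barrier at B3LYP-D3(BJ)/def2-SVP in the gas phase, in electronic energy, above the separated molecules. The step as a whole comes to a reaction energy of -50.0 kcal/mol at B3LYP-D3(BJ)/def2-SVP in the gas phase, in electronic energy, between the separate, relaxed molecules of the two sides. These two numbers are the reference for each shift that comes next.

The next level to take is B3LYP/def2-SVP, which has the basis set of the reference level. Its single point gives a 15.8 kcal/mol barrier at B3LYP/def2-SVP//B3LYP-D3(BJ)/def2-SVP in the gas phase, in electronic energy, above the separated molecules. Alongside stands a reaction energy of -50.0 kcal/mol at B3LYP/def2-SVP//B3LYP-D3(BJ)/def2-SVP in the gas phase, in electronic energy, between the separate, relaxed molecules of the two sides. With B3LYP-D3(BJ)/def2-SVP as the reference, B3LYP/def2-SVP//B3LYP-D3(BJ)/def2-SVP gives a barrier, counted from the separated molecules, that is 3.9 kcal/mol higher, in electronic energy in the gas phase.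

The level after that has another functional and another basis set. From this single point comes a 16.9 kcal/mol barrier at PBE0-D3(BJ)/def2-TZVP//B3LYP-D3(BJ)/def2-SVP in the gas phase, in electronic energy, above the separated molecules. The step as a whole stands at a reaction energy of -52.8 kcal/mol at PBE0-D3(BJ)/def2-TZVP//B3LYP-D3(BJ)/def2-SVP in the gas phase, in electronic energy, between the separate, relaxed molecules of the two sides. With B3LYP-D3(BJ)/def2-SVP as the reference, PBE0-D3(BJ)/def2-TZVP//B3LYP-D3(BJ)/def2-SVP gives a barrier, counted from the separated molecules, that is 5.0 kcal/mol higher, in electronic energy in the gas phase.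

Two levels remain, and both carry one basis set, which differs from the two named so far. The turn comes to M06-2X/6-311+G(d,p). Its single point gives a 25.3 kcal/mol barrier at M06-2X/6-311+G(d,p)//B3LYP-D3(BJ)/def2-SVP in the gas phase, in electronic energy, above the separated molecules. Beside that barrier stands a reaction energy of -57.0 kcal/mol at M06-2X/6-311+G(d,p)//B3LYP-D3(BJ)/def2-SVP in the gas phase, in electronic energy, between the separate, relaxed molecules of the two sides. With B3LYP-D3(BJ)/def2-SVP as the reference, M06-2X/6-311+G(d,p)//B3LYP-D3(BJ)/def2-SVP gives a barrier, counted from the separated molecules, that is 13.4 kcal/mol higher, in electronic energy in the gas phase.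

The remaining name is ωB97X-D/6-311+G(d,p). From its single point comes a 20.5 kcal/mol barrier at ωB97X-D/6-311+G(d,p)//B3LYP-D3(BJ)/def2-SVP in the gas phase, in electronic energy, above the separated molecules. The step as a whole stands at a reaction energy of -54.2 kcal/mol at ωB97X-D/6-311+G(d,p)//B3LYP-D3(BJ)/def2-SVP in the gas phase, in electronic energy, between the separate, relaxed molecules of the two sides. With B3LYP-D3(BJ)/def2-SVP as the reference, ωB97X-D/6-311+G(d,p)//B3LYP-D3(BJ)/def2-SVP gives a barrier, counted from the separated molecules, that is 8.6 kcal/mol higher, in electronic energy in the gas phase.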